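`C=C/[CH:7]=[CH:2]\[CH:8]=[CH:1]/[CH2:5]C(=O)OCC>>C=C[CH2:7]/[CH:2]=[CH:8]\[CH:1]=[CH:5]\C(=O)OCC` is the ethoxycarbonyl member and `C=C/[CH:7]=[CH:2]\[CH:8]=[CH:1]/[CH2:5]C(F)(F)F>>C=C[CH2:7]/[CH:2]=[CH:8]\[CH:1]=[CH:5]\C(F)(F)F` the trifluoromethyl member.

The pair shown is made of two reactions of a single class: from left to right as drawn, a [1,5]-sigmatropic hydrogen shift each time.

Only one thing separates the two structures: the group on C5, which is ethoxycarbonyl in the ethoxycarbonyl member and trifluoromethyl in the trifluoromethyl member. On the left-hand side of each reaction stands an open carbon chain: a vinyl end, then C7, C2, C8, C1 and C5, with C2-C7 and C1-C8 drawn as double bonds and C5 a methylene carbon carrying H5 and the varied group. On the right-hand side stands an isomer of that chain, with the former H5 on C7. The changes are the same in both members. The H5-C7 bond forms and the H5-C5 bond breaks. C5-C1 rises to a double bond, and so does C8-C2. C1-C8 drops to a single bond, and so does C2-C7. On the right, C7 is a methylene carbon between the vinyl end and C2. The varied group sits directly on C5, an atom whose bonds change, on both sides: on the left on a methylene carbon next to C1, on the right on a carbon with one hydrogen at the end of the C5-C1 double bond.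

Neither the kind of energy nor the medium changes: each number is an electronic reaction energy in the gas phase; two reaction energies within 1.0 kcal/mol of each other are too close to call; otherwise the more negative one is named as the lower; both reaction energies are defined alike: the difference between the reactant and the product, each at its lowest located minimum, with the left-hand side subtracted; structures are not part of the comparison: reactants and products are those optimised at B3LYP-D3(BJ)/def2-SVP for both levels.

For the reaction energy at B3LYP-D3(BJ)/def2-SVP the calculation returns 1.8 kcal/mol for the ethoxycarbonyl member and 7.8 kcal/mol for the trifluoromethyl member; the ethoxycarbonyl member's reaction energy is the lower of the two, by 6.0 kcal/mol.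

The reaction energies at ωB97M-V/def2-TZVP are 0.6 kcal/mol (the ethoxycarbonyl member) and 5.5 kcal/mol (the trifluoromethyl member); the ethoxycarbonyl member's reaction energy is the lower of the two, by 4.9 kcal/mol.

On paper, the trifluoromethyl member's reaction forwards and the ethoxycarbonyl member's backwards add up to an exchange, whose energy is the trifluoromethyl member's reaction energy less the ethoxycarbonyl member's.

The step from B3LYP-D3(BJ)/def2-SVP to ωB97M-V/def2-TZVP changes the reaction energy of the ethoxycarbonyl member by -1.2 kcal/mol and that of the trifluoromethyl member by -2.3 kcal/mol; that takes the difference from +6.0 kcal/mol to +4.9 kcal/mol: a change of 1.1 kcal/mol.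

For this class the count runs over 146 pairs, which draw on 105 reactions: one reaction energy shifts by 1.9 kcal/mol and a pair's difference by 0.7 kcal/mol (median sizes); in eight pairs out of ten the difference changes by 1.6 kcal/mol at most; ranking is possible at B3LYP-D3(BJ)/def2-SVP for 81 pairs: at ωB97M-V/def2-TZVP the ranking comes out the same in 57, opposite in none, too close to call in 24; that count includes this pair.

Looking ahead to the next pair of this class, the difference at B3LYP-D3(BJ)/def2-SVP serves as the estimate at ωB97M-V/def2-TZVP, to within 1.6 kcal/mol eight times out of ten; the lower member stays the lower in 57 of 81 pairs that can be ranked; single reaction energies are shifted at least twice as much, 1.9 kcal/mol against 0.7 kcal/mol in the median; whether either level is right in itself, these counts do not say.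

In this pair the difference changes by 1.1 kcal/mol, within the rule's 1.6 kcal/mol; and the ethoxycarbonyl member keeps the lower reaction energy from B3LYP-D3(BJ)/def2-SVP to ωB97M-V/def2-TZVP.

How often such an estimate holds was counted on some computed cases of the class; for further cases it may hold less often.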